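What can be read off the drawing of `C[S@@:9](=[O:1])[C:2]1(c2ccco2)CCC[CH2:6]1>>C[S:9][OH:1].c1coc([C:2]2=[CH:6]CCC2)c1` before anything is assumed? C2 is a fully substituted ring carbon: it bears S9, a furyl ring and two carbons of its own ring. The ring drawn has five carbons. C6 stands next to C2 in that ring and carries H6. S9 bears a methyl group and O1.

As drawn, from left to right, this step is a sulfoxide syn elimination.

Which bonds have to change? H6-O1 forms, while H6-C6 and C2-S9 break. C6-C2 rises to a double bond, and S9-O1 drops to a single bond. The products are `CSO` and `C1=C(c2ccco2)CCC1`.

What might these groups do to the step? The forecaster reasoned that the furyl ring and the two alkyl branches on C2 would stabilise positive character there as the carbon-sulfur bond stretched. It expected the same conjugation to help the new alkene. The forecaster concluded that these groups should bring the barrier somewhat below that of a simple dialkyl sulfoxide. It expected the carbon-sulfur bond to be stretched a long way towards rupture at the transition state, because loosening it at a tertiary carbon should be cheap. The forecaster reasoned that the hydrogen should still be largely shared with C6, since the oxygen would be only modestly basic. It concluded that carbon-sulfur cleavage should be further along than oxygen-hydrogen formation at that point.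

So what has to be measured first? How long are the three bonds at the saddle point? The optimised structure has lengths of 1.33 Å for H6-O1 and 1.28 Å for H6-C6 and 2.65 Å for C2-S9 at the transition state. Turning to the forming bond, the forecast of 1.30 Å for H6-O1 was 0.03 Å too short, which counts as a hit. The forecast of 2.35 Å for C2-S9 was 0.30 Å too short. Where did the two breaking bonds start? The calculation has C2-S9 at 1.94 Å at the reactant end of the path, beside H6-C6 at 1.10 Å.

Lengths of different bonds still need a common scale. How far has each bond come? In what comes next, the charges are IAO charges and the bond orders are of Wiberg's kind, in the IAO basis, at B3LYP-D3(BJ)/def2-SVP. C2-S9 stands at 66% of its change in bond order at the transition state, while H6-O1 stands at 42% of its change in bond order. H6-C6 stands at 45% of its change in bond order. The blind forecast that C2-S9 would be further along than H6-O1 at the transition state holds: C2-S9 is further along than H6-O1 at the transition state. What remains of the two breaking bonds at this point? The bond order of C2-S9 at the transition state, 0.26, is smaller than that of H6-C6, 0.53. And does the hydrogen move as one event between its two partners? Along the path H6-C6 and H6-O1 change together. What of the new double bond? The saddle point carries a C6-C2 bond order of 1.27 at the transition state.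

Where does this structure lie between the two ends? The transition state is central, and along the path the bonds change in one stage.

What remains to be asked is the height of the climb. Here, unless the sentence names something else, read every energy as electronic energy at ωB97X-D/def2-TZVP on geometries from B3LYP-D3(BJ)/def2-SVP in the gas phase and every barrier as measured from the minimum at the reactant end of the path. The calculation puts the step at a barrier of 28.2 kcal/mol at ωB97X-D/def2-TZVP//B3LYP-D3(BJ)/def2-SVP in the gas phase, in electronic energy, above the minimum at the reactant end of the path. The blind forecast of 27.0 kcal/mol for the barrier in electronic energy above the minimum at the reactant end of the path at ωB97X-D/def2-TZVP//B3LYP-D3(BJ)/def2-SVP in the gas phase was 1.2 kcal/mol too low, which counts as a hit. And where does the step end? The path closes with a reaction energy of 6.6 kcal/mol at ωB97X-D/def2-TZVP//B3LYP-D3(BJ)/def2-SVP in the gas phase, in electronic energy, between the minima at the two ends of the path.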